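Let us put up the bonds that have to be made and broken, reading them off the labelled reaction: `Cc1ccc2nc(Sc3ccccc3)c([CH:2]=[O:3])cc2c1.C/[CH:7]=[CH:6]/[N:9]1CCC[C@H]1[C:8](=O)[OH:4]>>S(c1nc2c(cc(C)cc2)cc1[C@H:2]([OH:3])[C@@H:7](C)/[CH:6]=[N+:9]1\[C@H]([C:8]([O-:4])=O)CCC1)c1ccccc1`. Two bonds form, C2-C7 and O3-H4, and one breaks, H4-O4. C2 is the aldehyde carbon of the substrate and O3 is its oxygen. C7 is the methyl-bearing end of the enamine's carbon-carbon double bond, and C6 is the end bonded to N9. H4 sits on O4 of the carboxylic acid group in the reactant and on O3 in the product. Between those two drawings, C6-C7 becomes a single bond, N9-C6 turns into a double bond and C2-O3 turns into a single bond. The product is drawn with a positive charge on N9 and a negative charge on O4.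

What happens here is an addition of a proline enamine to an aldehyde.

How high is the saddle point of this step? Does that height depend on the kind of energy we quote? And does it depend on the zero we count from?

We fix the convention now: numbers mean gas-phase electronic energy, measured from the separate molecules, save where noted. Behind both geometries and energies stands a neural network potential, OrbMol v2. For this saddle point the computation yields a barrier that comes to 8.7 kcal/mol above the separated molecules, in electronic energy. One initial conformer underlies the barrier.

Now we leave the bare electronic energy and turn to free energy. The treatment of low modes after Grimme gives each vibration an entropy between that of a harmonic oscillator and that of a free rotor, the softer the vibration, the closer to the rotor, while zero-point energy and enthalpy stay harmonic. In this kind of energy we have a barrier that comes to 24.0 kcal/mol above the isolated molecules, in free energy (298 K, 1 atm, low modes after Grimme). In free energy, the barrier from the isolated molecules lies 15.3 kcal/mol higher than in electronic energy.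

From where do we count: from the separate molecules, or from the pair that the substrate and the propanal proline enamine form with each other? The same saddle point carries a barrier that comes to 18.9 kcal/mol above the two partners' complex, in electronic energy. From the complex of the two partners the electronic barrier is 10.2 kcal/mol higher than from the isolated molecules. Beside it stands a barrier that comes to 19.6 kcal/mol above the complex of the two partners, in free energy.

And where does the step lead? It has a reaction energy of 3.5 kcal/mol from the first minimum to the last (counted from the reactants' complex, not from the separated molecules), in electronic energy. The potential mimics ωB97M-V/def2-TZVPD. To agree with DFT on similar steps, the energy of the saddle point was lowered by three tenths of a kcal/mol.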